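In `[H]/N=[C:2](\[CH:4]=O)[C:7](N)=O>>N[CH:7]=O.N=[C:2]=[C:4]=O` the central carbon C2 carries a doubly bonded imine nitrogen with its hydrogen, and it stands between two carbonyl carbons: C4 of a formyl group, which bears the hydrogen H4, and C7 of a primary amide group, which bears the amino group. The bonds that change in this step: a carbon-hydrogen bond forms, a carbon-carbon bond breaks, a carbon-hydrogen bond breaks and a carbon-carbon single bond becomes a double bond; the members of its class, steps that start from one molecule, drawn from two public data sets and recomputed here, share this pattern. Membership goes by the changing bonds and by which of them share an atom, not by what else the molecule bears; the largest member has 10 non-hydrogen atoms. The reactant `[H]/N=[C:2](\[CH:4]=O)[C:7](N)=O` is an open chain of three carbons, each bearing a heteroatom by a double bond. The hydrogen H4 moves from the formyl carbon to the amide carbon: the C4-H4 bond breaks and the new C7-H4 bond forms. C4 and C7 are joined through C2 alone, so the hydrogen travels between two carbons that share a neighbour. The C7-C2 bond breaks, and this cut divides the chain between the imine carbon and the amide carbon. The C2-C4 bond rises to a double bond. At the saddle point C2, C4, H4 and C7 are the reacting atoms, and they form a ring of four atoms. Two molecules result: formamide `N[CH:7]=O`, whose carbon C7 now bears the former H4, and `N=[C:2]=[C:4]=O`, a cumulated chain in which C2 carries the imine nitrogen and C4 carries the oxygen, with the new double bond between them. Gas phase, electronic energies, barriers from the minimum at the reactant end of the path; the geometries come from B3LYP-D3(BJ)/def2-SVP. +6.7 kcal/mol: by so much this step's barrier moves from B3LYP-D3(BJ)/def2-SVP, 86.1 kcal/mol, to ωB97M-V/def2-TZVP, 92.8 kcal/mol. Of its class 309 steps are computed alike: for them that move has a median of +2.7 kcal/mol, and eight of ten lie between +0.1 kcal/mol and +5.4 kcal/mol: this step lies over the upper end of that span. To estimate the barrier at ωB97M-V/def2-TZVP of a next step computed alike, take its barrier at B3LYP-D3(BJ)/def2-SVP, add the median of the class and keep 2.7 kcal/mol as allowance; eight of ten or more of the counted steps lay inside. With nothing added this step's barrier at B3LYP-D3(BJ)/def2-SVP lies 6.7 kcal/mol from the one at ωB97M-V/def2-TZVP; the class's median brings it to 88.8 kcal/mol, which is 4.0 kcal/mol off: outside the allowance. The 309 steps counted include this step.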